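Question: for the addition of `N#C[C:2]#[N+:4][O-:7]` to `C[C:3](C)=[CH:9]C#N`, what is meant by the barrier, and how does its value depend on the way it is quoted?

Two bonds have to be made: C2-C9 forms and O7-C3 forms. No bond of the drawn structures is broken outright. C2-N4 drops to a double bond and C9-C3 drops to a single bond. C2 carries a cyano group, C9 carries another, and C3 carries two methyl groups. The reacting atoms form a ring of five atoms at the saddle point, and the product `CC1(C)ON=C(C#N)[C@@H]1C#N` keeps these atoms as its ring. How high is the climb to this saddle point, and which of the possible values is meant?

A convention comes before any value: what follows is electronic energy at ωB97M-V/def2-TZVP on geometries from B3LYP-D3(BJ)/def2-SVP in the gas phase wherever nothing else is named, with each barrier counted from the separated molecules. In that convention the calculation finds a barrier in electronic energy above the separated molecules at ωB97M-V/def2-TZVP//B3LYP-D3(BJ)/def2-SVP in the gas phase that comes to 15.0 kcal/mol.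

What does each further kind of energy do to this value? With the vibrational ground state included, going from electronic energy to electronic energy with zero-point energy at B3LYP-D3(BJ)/def2-SVP in the gas phase moves the barrier, counted from the separated molecules, by 0.0 kcal/mol, which counts as about the same. As for the enthalpy, going from electronic energy to enthalpy at B3LYP-D3(BJ)/def2-SVP in the gas phase moves the barrier, counted from the separated molecules, by 0.4 kcal/mol, which counts as about the same. The free energy is the next kind, and here going from electronic energy to free energy (harmonic, 1 atm) at B3LYP-D3(BJ)/def2-SVP in the gas phase raises the barrier, counted from the separated molecules, by 11.1 kcal/mol. The saddle point then stands at a barrier in free energy (harmonic, 1 atm) above the separated molecules at ωB97M-V/def2-TZVP//B3LYP-D3(BJ)/def2-SVP in the gas phase that comes to 26.0 kcal/mol. With the other treatment of the soft vibrations the optimised structures yield a barrier in free energy (low modes after Grimme, 1 atm) above the separated molecules at ωB97M-V/def2-TZVP//B3LYP-D3(BJ)/def2-SVP in the gas phase that comes to 26.6 kcal/mol. The standard state of a free energy for dissolved species is the agreed reference concentration at which every species is counted, in place of the reference pressure used for a gas. Quoted in that state, the harmonic value is a barrier in free energy (harmonic, 1 M) above the separated molecules at ωB97M-V/def2-TZVP//B3LYP-D3(BJ)/def2-SVP in the gas phase that comes to 24.2 kcal/mol. The corresponding value with the soft vibrations treated separately is a barrier in free energy (low modes after Grimme, 1 M) above the separated molecules at ωB97M-V/def2-TZVP//B3LYP-D3(BJ)/def2-SVP in the gas phase that comes to 24.7 kcal/mol.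

What do other levels of theory give for the same structures? Side by side, on the geometries optimised at B3LYP-D3(BJ)/def2-SVP, the saddle point's and those of the minima on both sides, the barrier in electronic energy above the separated molecules in the gas phase comes to 12.0 kcal/mol at B3LYP-D3(BJ)/def2-SVP, 10.1 kcal/mol at B3LYP-D3(BJ)/6-31G(d), 18.0 kcal/mol at ωB97X-D/def2-TZVP and 15.0 kcal/mol at ωB97M-V/def2-TZVP. Against the level of the geometry itself, going from B3LYP-D3(BJ)/def2-SVP to B3LYP-D3(BJ)/6-31G(d)//B3LYP-D3(BJ)/def2-SVP, in electronic energy in the gas phase, lowers the barrier, counted from the separated molecules, by 1.9 kcal/mol. For the remaining functional, going from B3LYP-D3(BJ)/def2-SVP to ωB97X-D/def2-TZVP//B3LYP-D3(BJ)/def2-SVP, in electronic energy in the gas phase, raises the barrier, counted from the separated molecules, by 6.0 kcal/mol.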